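The bonds to be made and changed carry their atom labels in the reaction as drawn, `FC(F)(F)[C:5]#[N+:9][S-:7].CN(C)C(=O)[C:6]#[N:2]>>CN(C)C(=O)[c:6]1[s:7][n:9][c:5](C(F)(F)F)[n:2]1`: C5-N2 and S7-C6 form, and the triple bonds C5-N9 and N2-C6 each end as ring bonds of the product. The step drawn here, read from left to right, is a 1,3-dipolar cycloaddition of a nitrile sulfide to a nitrile. The nitrile sulfide is a chain of three reacting atoms, C5, N9 and S7. C5 carries a trifluoromethyl group and is joined by its triple bond to N9. N9 bears a formal positive charge, and S7, which has N9 as its one neighbour, bears a formal negative charge. The other molecule is a nitrile drawn with no formal charges. Its carbon, C6, carries the carbonyl carbon of a dimethylamide group, whose nitrogen bears two methyl groups, and its nitrogen, N2, has C6 as its one neighbour. The product is a neutral five-membered ring, a thiadiazole, made up of S7, N9, C5, N2 and C6. In this ring C5 stands between N9 and N2 and holds the trifluoromethyl group, C6 stands between N2 and S7 and holds the dimethylamide group, and S7 now bears both N9 and C6. B3LYP-D3(BJ)/def2-SVP for energies, geometries and harmonic frequencies alike, ideal gases at 298.15 K and 1 atm each; in this class two molecules meet at the saddle point, and barriers count from the separated molecules. The Gibbs free energy of activation is the electronic barrier plus the changes in zero-point energy and thermal enthalpy, plus the entropy term, which is minus the temperature times the change in entropy. +12.2 kcal/mol: that is the correction of this step, whose barrier is 2.5 kcal/mol in electronic energy and 14.7 kcal/mol in free energy. By itself the entropy term is +11.7 kcal/mol: two molecules that moved freely are one unit at the saddle point, and that motion is now vibration. Among 35 steps of this class the correction runs from +11.8 kcal/mol to +13.9 kcal/mol in four cases of five, with +12.6 kcal/mol as its median; the step told here lies inside that range. Adding 12.6 kcal/mol to the electronic barrier of each of these steps gave the one in free energy to within 1.3 kcal/mol in at least four cases in five: the margin to keep. The rule's answer for this step is 15.1 kcal/mol, the calculated barrier 14.7 kcal/mol; they part by 0.4 kcal/mol: inside the margin.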